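What sits on or next to the reacting atoms in `O=C(C(F)(F)F)[C@H:1]1[CH:2]=[CH:9][CH2:3][N:7]=[N:8]1>>O=C(C(F)(F)F)/[CH:1]=[CH:2]\[CH:9]=[CH2:3].[N:7]#[N:8]`? The step drawn here, read from left to right, is a retro-Diels-Alder loss of dinitrogen from a 3,6-dihydropyridazine to a diene.

The reactant, `O=C(C(F)(F)F)[C@H:1]1[CH:2]=[CH:9][CH2:3][N:7]=[N:8]1`, is a ring of six atoms: C1, C2, C9, C3, N7 and N8 in turn. C1 bears a trifluoroacetyl group and one hydrogen, and it is a stereocentre, bonded in the ring to N8 and C2. The carbonyl carbon of that group stands next to C1 and carries the oxygen and the trifluoromethyl group. C3 is a methylene group with two hydrogens and no substituent, bonded in the ring to N7 and C9.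

What joins these two ring carbons? On one side lie N7 and N8, linked by a double bond, with N7 on C3 and N8 on C1. On the other side lie C2 and C9, each with one hydrogen, linked by a double bond.

Which bonds break? There are two: C1-N8 and C3-N7. These are the two bonds that tie the nitrogen pair to carbon, so the ring opens and N7 and N8 leave as a separate molecule, `N#N`.

Which bonds change their order? C1-C2 rises to a double bond, and C9-C3 rises to a double bond. C2-C9 drops to a single bond. N7-N8 rises to a triple bond.

What is new in the organic product? `[CH2:3]=[CH:9]/[CH:2]=[CH:1]\C(=O)C(F)(F)F` is an open chain. C1 keeps the trifluoroacetyl group and its hydrogen but is no stereocentre now, and C3 is now a methylene end. The trifluoroacetyl group and C9 are drawn cis across C1-C2.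

Geometries from B3LYP-D3(BJ)/def2-SVP; on them electronic energies in the gas phase, barriers from the reactant at its lowest located minimum.

+1.4 kcal/mol: by so much this step's barrier moves from M06-2X/def2-TZVP, 9.0 kcal/mol, to ωB97M-V/def2-TZVP, 10.4 kcal/mol.

The class's own record, 326 steps computed alike: a median move of +1.1 kcal/mol, eight of ten from +0.9 kcal/mol to +1.5 kcal/mol: this step lies inside that span.

In eight of ten or more of these steps the class's median, added to the barrier at M06-2X/def2-TZVP, gave the barrier at ωB97M-V/def2-TZVP to within 0.4 kcal/mol: on a next step of the class computed alike allow for that much.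

For this step too the sum came within the allowance: 10.1 kcal/mol, 0.3 kcal/mol from its barrier at ωB97M-V/def2-TZVP.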